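Look first at what sits on the reacting atoms in `FC(F)C[C:1]#[CH:7].C[B:9](Cl)[Cl:8]>>C[B:9](Cl)/[C:1](CC(F)F)=[CH:7]\[Cl:8]`. C1 is the inner carbon of a terminal alkyne, and it carries a methylene link to a difluoromethyl group. C7 is the outer carbon of that triple bond and carries its hydrogen. On the other side stands boron, B9, with a methyl group and two chlorines, and one of those chlorines is Cl8. What must change? Compare the two sides: C1-B9 forms, C7-Cl8 forms, and B9-Cl8 breaks. C1-C7 is drawn triple on the left and double on the right. The step drawn here, read from left to right, is a haloboration of an alkyne, boron and the halogen adding to one side over four centres.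

You are about to meet one saddle point at several levels, so fix where the structures come from. The saddle point and the minima on both sides were optimised at B3LYP-D3(BJ)/def2-SVP, and every other level is a single point on those geometries. Two questions stay open for now. How far does the barrier differ from level to level? And which way does each shift go? What follows is electronic energy at B3LYP-D3(BJ)/def2-SVP in the gas phase, with each barrier counted from the separated molecules, wherever nothing else is named.

Take the shifts before the barriers, with the geometry's own level as your reference. One functional appears here with two basis sets, and a second functional appears with two as well. To begin, in electronic energy in the gas phase, the change from B3LYP-D3(BJ)/def2-SVP to M06-2X/6-31G(d)//B3LYP-D3(BJ)/def2-SVP raises the barrier, counted from the separated molecules, by 2.0 kcal/mol. Then, with the other basis set, in electronic energy in the gas phase, the change from B3LYP-D3(BJ)/def2-SVP to M06-2X/6-311+G(d,p)//B3LYP-D3(BJ)/def2-SVP raises the barrier, counted from the separated molecules, by 4.4 kcal/mol. For the second functional, in electronic energy in the gas phase, the change from B3LYP-D3(BJ)/def2-SVP to ωB97X-D/def2-SVP//B3LYP-D3(BJ)/def2-SVP raises the barrier, counted from the separated molecules, by 2.0 kcal/mol. Then, with its other basis set, in electronic energy in the gas phase, the change from B3LYP-D3(BJ)/def2-SVP to ωB97X-D/6-311+G(d,p)//B3LYP-D3(BJ)/def2-SVP raises the barrier, counted from the separated molecules, by 4.3 kcal/mol.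

And the barriers themselves? Your starting point is a barrier that comes to 15.2 kcal/mol in electronic energy above the separated molecules at B3LYP-D3(BJ)/def2-SVP in the gas phase. In the same order of levels, you now have a barrier that comes to 17.2 kcal/mol in electronic energy above the separated molecules at M06-2X/6-31G(d)//B3LYP-D3(BJ)/def2-SVP in the gas phase. Next comes a barrier that comes to 19.6 kcal/mol in electronic energy above the separated molecules at M06-2X/6-311+G(d,p)//B3LYP-D3(BJ)/def2-SVP in the gas phase. Turning to the second functional, you find a barrier that comes to 17.2 kcal/mol in electronic energy above the separated molecules at ωB97X-D/def2-SVP//B3LYP-D3(BJ)/def2-SVP in the gas phase. The list closes with a barrier that comes to 19.5 kcal/mol in electronic energy above the separated molecules at ωB97X-D/6-311+G(d,p)//B3LYP-D3(BJ)/def2-SVP in the gas phase.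

What about the two ends of the step, the separated reactants and the alkenyl borane drawn on the right? The calculation arrives at a -18.6 kcal/mol reaction energy in electronic energy between the separate, relaxed molecules of the two sides at B3LYP-D3(BJ)/def2-SVP in the gas phase. Taking the levels in the same order, you read a -17.9 kcal/mol reaction energy in electronic energy between the separate, relaxed molecules of the two sides at M06-2X/6-31G(d)//B3LYP-D3(BJ)/def2-SVP in the gas phase. Next stands a -14.1 kcal/mol reaction energy in electronic energy between the separate, relaxed molecules of the two sides at M06-2X/6-311+G(d,p)//B3LYP-D3(BJ)/def2-SVP in the gas phase. Then you have a -18.1 kcal/mol reaction energy in electronic energy between the separate, relaxed molecules of the two sides at ωB97X-D/def2-SVP//B3LYP-D3(BJ)/def2-SVP in the gas phase. The step closes with a -15.2 kcal/mol reaction energy in electronic energy between the separate, relaxed molecules of the two sides at ωB97X-D/6-311+G(d,p)//B3LYP-D3(BJ)/def2-SVP in the gas phase.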